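Start with what the drawing alone can tell: which groups sit on the reacting atoms. Take the methoxy member, `c1ccc([C:9]#[N+:8][S-:4])cc1.CO[C:7]#[C:1]C>>CO[c:7]1[c:9](-c2ccccc2)[n:8][s:4][c:1]1C`. On one side stands `[S-:4][N+:8]#[C:9]c1ccccc1`, a chain of C9, N8 and S4 with a phenyl ring on C9, a positive formal charge on N8 and a negative one on S4. On the other stands the alkyne `C[C:1]#[C:7]OC`, whose triple bond joins C7 and C1; C1 carries a methyl group and C7 the methoxy group. Two bonds form: the new bond C9-C7 and the new bond S4-C1. The product `COc1c(-c2ccccc2)nsc1C` as drawn holds a new ring of five atoms.

All four members share the phenyl ring on C9, the methyl group on C1 and these two new bonds. What differs is the group on C7, an atom that itself takes up one of the new bonds. In the product that group sits on the ring carbon between C9 and C1. In `C[C:1]#[C:7]OC` and in `C[C:1]#[C:7]SC`, the methylthio member, an oxygen or a sulfur atom is bonded straight to C7. In `C[C:1]#[C:7]CO`, the hydroxymethyl member, and `C[C:1]#[C:7]C(F)F`, the difluoromethyl member, a carbon atom is bonded to C7, and the oxygen or the two fluorine atoms stand on that carbon. The drawings thus give two pairs, sorted by the atom attached to C7.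

What has to be known now? How high is the barrier in each member, and does anything else change from member to member along with it? The drawings are silent on both questions, and numbers have to come in here. Throughout, unless something else is named, an energy here is an electronic energy at ωB97M-V/def2-TZVP on geometries from B3LYP-D3(BJ)/def2-SVP in the gas phase and a barrier is counted from the complex of the two partners.

The calculation arrives at a barrier of 20.1 kcal/mol in electronic energy above the complex of the two partners at ωB97M-V/def2-TZVP//B3LYP-D3(BJ)/def2-SVP in the gas phase for the methoxy member. Two further members stand side by side: the barrier in electronic energy above the complex of the two partners at ωB97M-V/def2-TZVP//B3LYP-D3(BJ)/def2-SVP in the gas phase for the hydroxymethyl member, 19.1 kcal/mol, and that for the methylthio member, 18.1 kcal/mol, are about the same. The remaining member comes out with a barrier of 17.6 kcal/mol in electronic energy above the complex of the two partners at ωB97M-V/def2-TZVP//B3LYP-D3(BJ)/def2-SVP in the gas phase for the difluoromethyl member. The four values span a range of 2.5 kcal/mol between the lowest and the highest value of the barrier in electronic energy above the complex of the two partners at ωB97M-V/def2-TZVP//B3LYP-D3(BJ)/def2-SVP in the gas phase in the series.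

A sceptic wants each candidate tested separately, one quantity at a time. Begin with the energy released over the whole path. In rising order of the reaction energy in electronic energy between the minima at the two ends of the path at ωB97M-V/def2-TZVP//B3LYP-D3(BJ)/def2-SVP in the gas phase: the methoxy member, -84.5 kcal/mol; the difluoromethyl member, -79.9 kcal/mol; the methylthio member, -77.4 kcal/mol, and the hydroxymethyl member, -76.9 kcal/mol, about the same. Does the reaction energy go along with the barrier here? Among the four members, in two of the three pairs that differ in both, the lower barrier in electronic energy above the complex of the two partners at ωB97M-V/def2-TZVP//B3LYP-D3(BJ)/def2-SVP in the gas phase goes with the higher reaction energy between the minima at the two ends of the path, in the other one with the lower: the two do not go one way together.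

Turning to the bonds and the charges, by bond order is meant the Wiberg bond order in the IAO basis, by charge the IAO charge, at B3LYP-D3(BJ)/def2-SVP. How far have C9-C7 and S4-C1 come at the saddle point? The transition state is early in all four members. Does either new bond stand in front of the other? In figures, C9-C7 stands at 19% of its change in bond order at the transition state of the methoxy member, and S4-C1 stands at 18% of its change in bond order. At the transition state of the methoxy member, C9-C7 and S4-C1 are about equally far along. The same question goes to the other three members. S4-C1 and C9-C7 are about equally far along at the transition state of the hydroxymethyl member, and at the transition state of the methylthio member, S4-C1 and C9-C7 are about equally far along. S4-C1 and C9-C7 are about equally far along at the transition state of the difluoromethyl member.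

The charges remain, to be taken one atom at a time. Which charge does C7 carry, the atom that bears the varied group? In rising order of the charge on C7 at the transition state: the methylthio member, -0.28 e; the difluoromethyl member, -0.16 e; the hydroxymethyl member, -0.13 e; the methoxy member, 0.07 e. Does the charge on C7 go along with the barrier? Among the four members, in every pair that differs in both, the lower barrier in electronic energy above the complex of the two partners at ωB97M-V/def2-TZVP//B3LYP-D3(BJ)/def2-SVP in the gas phase goes with the more negative charge on C7 at the transition state.

Now C1, the carbon with the methyl group, at the other end of the former triple bond. In rising order of the charge on C1 at the transition state: the methoxy member, -0.11 e; the methylthio member, -0.04 e, and the hydroxymethyl member, -0.03 e, about the same; the difluoromethyl member, 0.02 e. Does the charge on C1 go along with the barrier? Among the four members, in every pair that differs in both, the lower barrier in electronic energy above the complex of the two partners at ωB97M-V/def2-TZVP//B3LYP-D3(BJ)/def2-SVP in the gas phase goes with the more positive charge on C1 at the transition state.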